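Look at the reaction as drawn: `[CH2:6]=[NH+:2][CH2-:9].C[C:1]#[C:4]c1c(F)c(F)c(F)c(F)c1F>>C[C:1]1=[C:4](c2c(F)c(F)c(F)c(F)c2F)[CH2:9][NH:2][CH2:6]1`. The three-atom component `[CH2:6]=[NH+:2][CH2-:9]` brings C6, N2 and C9, and the alkyne `C[C:1]#[C:4]c1c(F)c(F)c(F)c(F)c1F` brings C1 and C4. C1 carries a methyl group, and C4 carries the pentafluorophenyl ring. In the second member, the alkyne `C[C:1]#[C:4]C1CCCC1`, a cyclopentyl group stands on C4 in place of that ring. What have you changed? One group, sitting directly on an atom that gains a bond. At that atom C9-C4 forms, at the other alkyne carbon C6-C1 forms, and the product holds a ring of five atoms.

What would you expect from the structures alone? The forecaster reasoned that the three-atom component should be a strong donor. It argued that the barrier should depend on how well the alkyne accepts electron density. The forecaster expected the cyclopentyl alkyne to be a poor acceptor. The fluorinated ring should accept strongly by induction and should lower the empty orbitals of the alkyne. The forecaster concluded that the pentafluorophenyl member would have the lower barrier, and it guessed a size for the gap.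

The setting, unless another is named: electronic energy, ωB97M-V/def2-TZVP//B3LYP-D3(BJ)/def2-SVP, the gas phase, with a barrier measured from the complex of the two partners. The blind forecast that the pentafluorophenyl member would have the lower barrier holds: the barrier in electronic energy above the complex of the two partners at ωB97M-V/def2-TZVP//B3LYP-D3(BJ)/def2-SVP in the gas phase for the pentafluorophenyl member, 4.3 kcal/mol, is lower than that for the cyclopentyl member, 11.6 kcal/mol. As for the size of the gap, the blind forecast of 4.0 kcal/mol for the gap by which the pentafluorophenyl member would lie below the other, both barriers taken in electronic energy above the complex of the two partners at ωB97M-V/def2-TZVP//B3LYP-D3(BJ)/def2-SVP in the gas phase, came out 3.3 kcal/mol too small. Read from one member to the other, the barrier in electronic energy above the complex of the two partners at ωB97M-V/def2-TZVP//B3LYP-D3(BJ)/def2-SVP in the gas phase of the cyclopentyl member lies 7.3 kcal/mol above that of the pentafluorophenyl member.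

How far does this hang on the level? The pentafluorophenyl member shows a 3.1 kcal/mol barrier in electronic energy above the complex of the two partners at B3LYP-D3(BJ)/def2-SVP in the gas phase for the pentafluorophenyl member. The cyclopentyl member shows an 11.5 kcal/mol barrier in electronic energy above the complex of the two partners at B3LYP-D3(BJ)/def2-SVP in the gas phase for the cyclopentyl member.

Now you can open up the transition states. The bond orders are of Wiberg's kind, in the IAO basis and the charges are IAO charges, at B3LYP-D3(BJ)/def2-SVP. The transition state is early in both members. Start at C4, where the change sits, with C9-C4, and then take C6-C1. At the transition state of the cyclopentyl member, C6-C1 and C9-C4 are about equally far along. How evenly do the two new bonds change in each member? Here the synchronicity at the transition state of the cyclopentyl member, 1.00, is larger than that at the transition state of the pentafluorophenyl member, 0.79. Set the members side by side at the reacting atoms and the two members are about the same in the mean share of their change in bond order that the two forming bonds have made, the charge on C6, the charge on C9 and the charge on C4, all at the transition state.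

Where does the step end? The reaction energy in electronic energy between the minima at the two ends of the path at ωB97M-V/def2-TZVP//B3LYP-D3(BJ)/def2-SVP in the gas phase for the cyclopentyl member, -75.6 kcal/mol, is higher than that for the pentafluorophenyl member, -83.1 kcal/mol.

One atom remains. C1 stands next to C4 in the alkyne and carries the methyl group. At that atom, the charge on C1 at the transition state of the pentafluorophenyl member, -0.02 e, is more positive than that at the transition state of the cyclopentyl member, -0.09 e.

Does the charge on C1 go along with the barrier in this pair?

In this pair the lower barrier in electronic energy above the complex of the two partners at ωB97M-V/def2-TZVP//B3LYP-D3(BJ)/def2-SVP in the gas phase goes with the less negative charge on C1 at the transition state.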